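The ring of atoms in which the bonds change can be read from the reaction as drawn: `C/[CH:9]=[CH:3]\[CH:8]=[CH2:6].Fc1cc(F)cc([CH:4]=[O:7])c1>>C[C@@H:9]1[CH:3]=[CH:8][CH2:6][O:7][C@@H:4]1c1cc(F)cc(F)c1`. It has six atoms: C9, C3, C8 and C6 come from the diene `[CH2:6]=[CH:8]/[CH:3]=[CH:9]\C`, and C4 and O7 are the carbonyl carbon and oxygen of `[O:7]=[CH:4]c1cc(F)cc(F)c1`. As drawn, from left to right, this step is a hetero-Diels-Alder reaction of a diene with a heterodienophile. Around that ring, C9-C4 forms and C6-O7 forms. C9-C3 drops to a single bond, C8-C6 drops to a single bond, C4-O7 drops to a single bond, and C3-C8 rises to a double bond. C9 keeps its methyl group and C4 keeps its difluorophenyl ring. The transition state in the calculation is exo.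

How high is the barrier at this saddle point, and from which starting point is it counted? What becomes of the number on the same geometries at other levels, and with a continuum solvent added? Energies are given in electronic energy at ωB97M-V/def2-TZVP//B3LYP-D3(BJ)/def2-SVP in the gas phase and a barrier is counted from the separated molecules, unless something else is named. In the calculation, the step faces a barrier that comes to 30.3 kcal/mol in electronic energy above the separated molecules at ωB97M-V/def2-TZVP//B3LYP-D3(BJ)/def2-SVP in the gas phase.

A barrier is a difference, and its lower end is a matter of choice. The two partners can also be taken at the reactant end of the path, where they form a complex. The same saddle point then carries a barrier that comes to 33.5 kcal/mol in electronic energy above the complex of the two partners at ωB97M-V/def2-TZVP//B3LYP-D3(BJ)/def2-SVP in the gas phase. The distance between the two zeros can be read at the level of the geometries as well. Counted from the complex of the two partners the barrier in electronic energy at B3LYP-D3(BJ)/def2-SVP in the gas phase is 4.4 kcal/mol higher than counted from the separated molecules. The depth of the complex is no sharp number here: in a double-zeta basis close partners borrow each other's basis functions, and that lowers both the complex and the transition state by a few kcal/mol against the separated molecules.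

The next question concerns the method, with every structure left as it is. With the saddle point and the minima on both sides kept as optimised at B3LYP-D3(BJ)/def2-SVP, the barrier in electronic energy above the separated molecules in the gas phase comes to 25.3 kcal/mol at B3LYP-D3(BJ)/def2-SVP, 29.8 kcal/mol at M06-2X/def2-TZVP, 25.7 kcal/mol at PBE0-D3(BJ)/def2-TZVP, 32.3 kcal/mol at ωB97X-D/def2-TZVP and 30.3 kcal/mol at ωB97M-V/def2-TZVP. Each alternative can also be set against the level of the geometries. For the first of them, in electronic energy in the gas phase, the change from B3LYP-D3(BJ)/def2-SVP to M06-2X/def2-TZVP//B3LYP-D3(BJ)/def2-SVP raises the barrier, counted from the separated molecules, by 4.5 kcal/mol. The second comparison runs as follows: in electronic energy in the gas phase, the change from B3LYP-D3(BJ)/def2-SVP to PBE0-D3(BJ)/def2-TZVP//B3LYP-D3(BJ)/def2-SVP moves the barrier, counted from the separated molecules, by 0.4 kcal/mol: the two values count as about the same. For the third, in electronic energy in the gas phase, the change from B3LYP-D3(BJ)/def2-SVP to ωB97X-D/def2-TZVP//B3LYP-D3(BJ)/def2-SVP raises the barrier, counted from the separated molecules, by 7.0 kcal/mol.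

Continuum solvents come last, two of them, each through two models. For the first solvent, at B3LYP-D3(BJ)/def2-SVP, in electronic energy, a conductor-like polarizable continuum model of acetonitrile in place of the gas phase raises the barrier, counted from the separated molecules, by 1.7 kcal/mol. Its second model stands beside that: at B3LYP-D3(BJ)/def2-SVP, in electronic energy, the SMD (solvation model based on density) continuum model of acetonitrile in place of the gas phase raises the barrier, counted from the separated molecules, by 1.7 kcal/mol. For the other solvent, at B3LYP-D3(BJ)/def2-SVP, in electronic energy, a conductor-like polarizable continuum model of toluene in place of the gas phase moves the barrier, counted from the separated molecules, by 0.9 kcal/mol: the two values count as about the same. Its second model completes the set: at B3LYP-D3(BJ)/def2-SVP, in electronic energy, the SMD (solvation model based on density) continuum model of toluene in place of the gas phase raises the barrier, counted from the separated molecules, by 1.3 kcal/mol.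

Beyond the saddle point, the step leads to the six-membered ring `C[C@@H]1C=CCO[C@@H]1c1cc(F)cc(F)c1`. The path ends with a reaction energy of -22.6 kcal/mol in electronic energy between the minima at the two ends of the path at ωB97M-V/def2-TZVP//B3LYP-D3(BJ)/def2-SVP in the gas phase. The same path has a reaction energy of -18.6 kcal/mol in electronic energy between the minima at the two ends of the path at B3LYP-D3(BJ)/def2-SVP in the gas phase.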